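Question: for the rearrangement `N/[N:5]=[N:4]/[C:7](=O)[NH2:3]>>N[N:5]([N:4]=[C:7]=O)[NH2:3]`, what happens in the step, and how does its computed barrier differ among the levels applied to it?

Answer. The bonds come from the labelled structures. N3-N5 forms and C7-N3 breaks. In the reactant `N/[N:5]=[N:4]/[C:7](=O)[NH2:3]` the amino nitrogen N3 is attached to the carbonyl carbon C7, C7 is attached to N4, and N4 is doubly bonded to N5, which carries a further amino group. In the product `N[N:5]([N:4]=[C:7]=O)[NH2:3]` N3 is attached to N5. The amino group has therefore moved from carbon to nitrogen across the atoms C7, N4 and N5. The bond C7-N4 rises to a double bond, which leaves C7 doubly bonded on both sides, to N4 and to oxygen. The bond N4-N5 drops to a single bond, and N5 ends with three single bonds to nitrogen atoms. At the saddle point the reacting atoms N3, C7, N4 and N5 form a ring of four atoms.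

The saddle point and the minima on both sides of it were optimised at B3LYP-D3(BJ)/def2-SVP in the gas phase; each other level is a single point on those geometries. Two questions are open. What does going from the level of the geometries to each other level do to the barrier? How high is the barrier at each of them?

The convention has to be fixed before any energy is quoted: barriers are counted from the minimum at the reactant end of the path; unless something else is named they are given in electronic energy, in the gas phase, at B3LYP-D3(BJ)/def2-SVP.

The shifts are taken in turn, starting with the level that keeps the basis set. Set against B3LYP-D3(BJ)/def2-SVP, B3LYP/def2-SVP//B3LYP-D3(BJ)/def2-SVP moves the barrier, counted from the minimum at the reactant end of the path, by 0.6 kcal/mol, which counts as about the same, both in electronic energy in the gas phase. Next comes the level that differs in both parts of its name. Set against B3LYP-D3(BJ)/def2-SVP, M06-2X/def2-TZVP//B3LYP-D3(BJ)/def2-SVP moves the barrier, counted from the minimum at the reactant end of the path, by 0.9 kcal/mol, which counts as about the same, both in electronic energy in the gas phase.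

The reaction energies belong to the same list of levels. How do the two end minima lie relative to each other? For the level of the geometries the calculation finds a 46.4 kcal/mol reaction energy in electronic energy between the minima at the two ends of the path at B3LYP-D3(BJ)/def2-SVP in the gas phase. The second level yields a 46.6 kcal/mol reaction energy in electronic energy between the minima at the two ends of the path at B3LYP/def2-SVP//B3LYP-D3(BJ)/def2-SVP in the gas phase. With the third level the step has a 45.0 kcal/mol reaction energy in electronic energy between the minima at the two ends of the path at M06-2X/def2-TZVP//B3LYP-D3(BJ)/def2-SVP in the gas phase.

That leaves the barriers themselves, in the same order of levels: the barrier in electronic energy above the minimum at the reactant end of the path in the gas phase, always with the saddle point and the minima on both sides as optimised at B3LYP-D3(BJ)/def2-SVP, comes to 66.8 kcal/mol at B3LYP-D3(BJ)/def2-SVP, 67.5 kcal/mol at B3LYP/def2-SVP and 67.7 kcal/mol at M06-2X/def2-TZVP.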